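The one substituent on the bicyclic reactant `O=[N+]([O-])[C:2]1=[CH:6][C@@H:1]2O[C@H:9]1[CH:7]=[CH:3]2` is a nitro group, attached through its nitrogen to C2, which is itself a reacting atom. C2 carries a double bond to C6, and C6 bears one hydrogen. The bridgehead carbons C1 and C9 each bear one hydrogen and are linked by three bridges: the ring oxygen, the two-carbon unit of C6 and C2, and the two-carbon unit of C3 and C7. That last unit also carries a double bond, with one hydrogen on each of its carbons and no other substituent. C9 is bonded directly to the nitro-bearing C2, while C1 is bonded to C6. As drawn, the reactant holds a six-membered carbon ring of C1, C6, C2, C9, C7 and C3, and two five-membered rings that each contain the oxygen. The reaction as drawn is `O=[N+]([O-])[C:2]1=[CH:6][C@@H:1]2O[C@H:9]1[CH:7]=[CH:3]2>>O=[N+]([O-])[c:2]1[cH:6][cH:1]o[cH:9]1.[CH:3]#[CH:7]`. As drawn, from left to right, this step is a retro-Diels-Alder loss of an alkyne from a 7-oxanorbornadiene to a furan.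

Two bonds break, C1-C3 and C9-C7. Both are single bonds from a bridgehead carbon to the unsubstituted bridge, and with their loss C3 and C7 leave the bicycle as a separate molecule. Within that unit, C7-C3 rises to a triple bond. In the five-membered ring that remains, C1-C6 rises to a double bond and C2-C9 rises to a double bond, while C6-C2 drops to a single bond. No bond forms between atoms that were unbonded in the reactant. What is new in `O=[N+]([O-])[c:2]1[cH:6][cH:1]o[cH:9]1` is a furan ring closed through the oxygen, with the nitro group on C2 and one hydrogen on each of C1, C6 and C9; `C#C` is the alkyne, with one hydrogen on each carbon.

In this class one molecule passes through the saddle point; level, geometries and harmonic frequencies: B3LYP-D3(BJ)/def2-SVP; an ideal gas, 298.15 K, 1 atm; barriers count from the reactant at its lowest located minimum. A Gibbs free energy of activation adds to the electronic barrier the changes in zero-point energy, thermal enthalpy and, times minus the temperature, entropy. In electronic energy 35.5 kcal/mol, in free energy 31.8 kcal/mol: this reaction's correction comes to -3.7 kcal/mol. By itself the entropy term is -1.1 kcal/mol: on one molecule's way to the saddle point, translation and nearly all rotation stay as they were. In the 196 reactions counted for this class the median correction is -3.8 kcal/mol, four in five from -4.4 kcal/mol to -3.0 kcal/mol; here it lies inside that range. Among these reactions a correction of -3.8 kcal/mol brought the electronic barrier to the one in free energy, within a margin of 0.8 kcal/mol, in at least four cases in five. What the median correction gives here, 31.7 kcal/mol, misses the computed 31.8 kcal/mol by 0.1 kcal/mol: inside the margin.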